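`C[N+:9](=[CH2:2])[B-:1](F)(F)[CH2:7]/[CH:3]=[CH:6]/C>>C[N:9]([CH2:2][C@@H:6](C)[CH:3]=[CH2:7])[B:1](F)F`

`CC(C)[N+:9](=[CH2:2])[B-:1](F)(F)[CH2:7]/[CH:3]=[CH:6]/C>>CC(C)[N:9]([CH2:2][C@H:6](C)[CH:3]=[CH2:7])[B:1](F)F`

As drawn, from left to right, either reaction is a transfer of the allyl group from boron to the imine carbon within the adduct of an allylborane with an imine, over a ring of six, giving an aminoborane.

One change separates the two structures: the group on N9 is a methyl group in the methyl member and an isopropyl group in the isopropyl member. Every other atom is the same. Each reactant has a formal plus charge on N9 and a formal minus charge on B1. N9 is double-bonded to the methylene carbon C2 and single-bonded to B1. B1 also holds two fluorines and the butenyl chain, attached through its methylene carbon C7. Going along the chain: C7 is bonded to C3, C3 and C6 share a trans double bond, and C6 carries a methyl group.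

Same bond changes in both members. C6-C2 forms and C7-B1 breaks. C3-C7 rises to a double bond, C6-C3 drops to a single bond, N9-C2 drops to a single bond.

Where the changed group sits: on N9, one of the reacting atoms. N9 is bonded directly to C2 and B1, so the group's atom is next to both atoms where a bond forms or breaks.

Products: neutral aminoboranes. N9 keeps its group and is bonded to C2 and to B1, which still holds both fluorines. C2 is bonded to C6, a stereocentre carrying the methyl group, a hydrogen and a terminal vinyl group made of C3 and C7.

The numbers compared are barriers at B3LYP-D3(BJ)/def2-SVP in the gas phase; gaps of 1.0 kcal/mol or less are left uncalled; each structure is optimised at B3LYP-D3(BJ)/def2-SVP, and the harmonic frequencies are computed on it at the same level; for either member a barrier is the height above the reactant at its lowest located minimum; a zero-point-corrected energy holds the electronic energy and the zero-point energy of the harmonic vibrations. Each member's transition state is a boat; the chair paths are not compared here.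

The barriers in electronic energy are 11.5 kcal/mol for the methyl member and 14.1 kcal/mol for the isopropyl member: the two lie 2.6 kcal/mol apart, and the methyl member has the lower barrier.

In the zero-point-corrected energy the barrier is 11.7 kcal/mol for the methyl member and 14.3 kcal/mol for the isopropyl member: the two lie 2.6 kcal/mol apart, and the methyl member has the lower barrier.

Between electronic energy and the zero-point-corrected energy the two barriers move by +0.2 kcal/mol (the methyl member) and +0.2 kcal/mol (the isopropyl member); the gap, the isopropyl member's barrier less the methyl member's, stays at +2.6 kcal/mol: unchanged to the tenth.

Taking the counted pairs of the class together, 101 pairs of 97 reactions, the median size of a barrier's move is 0.3 kcal/mol, that of a gap's move 0.1 kcal/mol; 0.2 kcal/mol or less is the move of eight gaps in ten; the order that is called in electronic energy, in 71 pairs, stands in the zero-point-corrected energy in 69, is turned round in none and is too close to call in 2; this pair is one of those counted.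

If a further pair of this class is in question, the gap in the zero-point-corrected energy is estimated as the gap in electronic energy, plus or minus 0.2 kcal/mol in eight cases of ten; a single barrier is another matter: its median move, 0.3 kcal/mol, is at least twice the gap's, 0.1 kcal/mol; the 0.2 kcal/mol comes from the spread of the gaps' moves and says nothing of the error of the harmonic treatment.

This pair's own move of the gap, 0.0 kcal/mol, lies within the 0.2 kcal/mol that covers eight cases of ten; the pair's order holds: the methyl member has the lower barrier in electronic energy and in the zero-point-corrected energy.

How often such an estimate holds was counted on some computed cases of the class; for further cases it may hold less often.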